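`C[O:8][CH:1](O)[CH2:2][N+:6](=O)[O-]`

The bonds to be made and broken in this step all run among C1, C2, N6 and O8, in the reaction `C[O:8][CH:1](O)[CH2:2][N+:6](=O)[O-]>>C[O:8][CH2:2][CH:1](O)[N+:6](=O)[O-]`. The steps classed with this one are steps that start from one molecule, taken from two public data sets and computed anew; they share one pattern of bonds with it: a carbon-nitrogen bond forms, a carbon-oxygen bond forms, a carbon-nitrogen bond breaks and a carbon-oxygen bond breaks. The class takes in which changing bonds share an atom and leaves out all else in a structure; in size the members go up to 9 non-hydrogen atoms.

What does the reactant hold at these atoms? It is a neutral molecule built on a chain of two carbons, C1 and C2, joined by a single bond. C1 bears one hydrogen, a hydroxyl group and O8, and O8 is the oxygen of a methoxy group. C2 is a methylene carbon and bears N6, the nitrogen of a nitro group. As drawn, N6 has a formal positive charge, one of its oxygens has a formal negative charge, and the other oxygen has a double bond to N6.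

Which bonds go, and which replace them? C1-O8 breaks and C2-N6 breaks. C1-N6 forms and C2-O8 forms.

How do the reacting atoms stand at the saddle point? C1, O8, C2 and N6 form a ring of four atoms there.

What is new in the product? C1 now bears the nitro group through N6, along with its hydroxyl group and hydrogen, and C2 now bears the methoxy group through O8, along with its two hydrogens.

In this class one molecule passes through the saddle point; its barriers here are measured from the minimum at the reactant end of the path, at B3LYP-D3(BJ)/def2-SVP, gas phase, on that level's own geometries and harmonic frequencies. At absolute zero the vibrations still hold energy, the zero-point energy; its change up to the saddle point corrects the electronic barrier. For this step the calculation gives 75.6 kcal/mol in electronic energy and 71.6 kcal/mol with zero-point energy: its correction is -4.0 kcal/mol. Counted over 104 of the class's steps, the correction has a median of -4.0 kcal/mol; the middle four fifths reach from -4.6 kcal/mol to -2.8 kcal/mol; the step told here lies inside that range. With 4.0 kcal/mol taken off, the electronic barrier met the barrier with zero-point energy within 1.2 kcal/mol in at least four of five counted steps; the same serves for a further step of the class. Applied here the rule yields 71.6 kcal/mol, the calculation 71.6 kcal/mol; that leaves 0.0 kcal/mol, which is inside the margin.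

How often such an estimate holds was counted on some computed cases of the class; for further cases it may hold less often.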